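Let us put the step on the board and look at what is drawn: `CO[C:5]1=[N:7][C@H:3]([N+](=O)[O-])[CH2:4]1>>CO[C:5](/[N:7]=[CH:3]/[N+](=O)[O-])=[CH2:4]`. On the left we have a four-membered ring of C3, C4, C5 and N7. C5 carries the methoxy group and is double-bonded to N7. C3 carries the nitro group and a hydrogen, and C4 is a methylene joined to both C3 and C5. Now we read across the arrow. C4-C3 breaks, C4-C5 rises to a double bond, N7-C3 rises to a double bond, and C5-N7 drops to a single bond. The right side is an open chain, with a methylene end at C5 and the nitro group on C3. As drawn, from left to right, this step is a four-electron ring opening of a 1-azetine.

So we have two questions on the board. How high is the barrier, and what is the reaction energy? And how far do those two numbers differ from level to level? The saddle point and the minima on both sides were optimised at B3LYP-D3(BJ)/def2-SVP, and every other level we name is a single point on those geometries. The level is B3LYP-D3(BJ)/def2-SVP in the gas phase and the energies are given in electronic energy, unless something else is named; a barrier is counted from the reactant at its lowest located minimum.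

We begin at the level where the structures were found, and there the step has a barrier of 37.5 kcal/mol in electronic energy above the reactant at its lowest located minimum at B3LYP-D3(BJ)/def2-SVP in the gas phase. Across the arrow we write down a reaction energy of 3.3 kcal/mol in electronic energy between the separate, relaxed molecules of the two sides at B3LYP-D3(BJ)/def2-SVP in the gas phase.

Now we go down the list one name at a time. The first single point gives a barrier of 37.4 kcal/mol in electronic energy above the reactant at its lowest located minimum at B3LYP/def2-SVP//B3LYP-D3(BJ)/def2-SVP in the gas phase. Beside it we note a reaction energy of 3.0 kcal/mol in electronic energy between the separate, relaxed molecules of the two sides at B3LYP/def2-SVP//B3LYP-D3(BJ)/def2-SVP in the gas phase. How large is the shift? Set against B3LYP-D3(BJ)/def2-SVP, B3LYP/def2-SVP//B3LYP-D3(BJ)/def2-SVP moves the barrier, counted from the reactant at its lowest located minimum, by 0.1 kcal/mol, which counts as about the same, both in electronic energy in the gas phase.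

The next name brings a barrier of 41.5 kcal/mol in electronic energy above the reactant at its lowest located minimum at PBE0-D3(BJ)/def2-SVP//B3LYP-D3(BJ)/def2-SVP in the gas phase. For the two sides we now have a reaction energy of 9.3 kcal/mol in electronic energy between the separate, relaxed molecules of the two sides at PBE0-D3(BJ)/def2-SVP//B3LYP-D3(BJ)/def2-SVP in the gas phase. Again we ask for the shift. Set against B3LYP-D3(BJ)/def2-SVP, PBE0-D3(BJ)/def2-SVP//B3LYP-D3(BJ)/def2-SVP raises the barrier, counted from the reactant at its lowest located minimum, by 4.0 kcal/mol, both in electronic energy in the gas phase.

The third single point comes out with a barrier of 43.7 kcal/mol in electronic energy above the reactant at its lowest located minimum at ωB97X-D/def2-SVP//B3LYP-D3(BJ)/def2-SVP in the gas phase. We add a reaction energy of 10.1 kcal/mol in electronic energy between the separate, relaxed molecules of the two sides at ωB97X-D/def2-SVP//B3LYP-D3(BJ)/def2-SVP in the gas phase. Set against B3LYP-D3(BJ)/def2-SVP, ωB97X-D/def2-SVP//B3LYP-D3(BJ)/def2-SVP raises the barrier, counted from the reactant at its lowest located minimum, by 6.3 kcal/mol, both in electronic energy in the gas phase.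

The last name on our list also carries a different basis set. It gives a barrier of 43.2 kcal/mol in electronic energy above the reactant at its lowest located minimum at M06-2X/6-31G(d)//B3LYP-D3(BJ)/def2-SVP in the gas phase. Next to that we write a reaction energy of 9.0 kcal/mol in electronic energy between the separate, relaxed molecules of the two sides at M06-2X/6-31G(d)//B3LYP-D3(BJ)/def2-SVP in the gas phase. Set against B3LYP-D3(BJ)/def2-SVP, M06-2X/6-31G(d)//B3LYP-D3(BJ)/def2-SVP raises the barrier, counted from the reactant at its lowest located minimum, by 5.7 kcal/mol, both in electronic energy in the gas phase.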